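`[OH+]=C([CH:3]=[CH2:8])[C:4](C(F)(F)F)=[CH2:7]`

As drawn, this case has one carbon at its centre, doubly bonded to an oxygen that bears a hydrogen and the formal positive charge, with two unsaturated arms attached to that carbon. One arm is a plain vinyl group: C3 stands next to the central carbon, and C8 is its methylene end. The other arm carries one substituent: C4 stands next to the central carbon and bears the trifluoromethyl group, and C7 is its methylene end. The reaction is written as `[OH+]=C([CH:3]=[CH2:8])[C:4](C(F)(F)F)=[CH2:7]>>OC1=[C:4](C(F)(F)F)[CH2:7][CH2:8][CH+:3]1`.

Reading the two sides against each other, C8 and C7 share no bond on the left and are bonded on the right. One new carbon-carbon bond forms, C8-C7, and no bond is drawn as breaking. It joins the two methylene ends, each of them two bonds away from the central carbon. The product as drawn holds a five-membered ring, and all of its members are carbon. The double bonds are redrawn around that ring: C8-C3 drops to a single bond, and C4-C7 drops to a single bond. The central carbon now has a single bond to oxygen and a double bond to C4. On the right the formal positive charge stands on C3, and the oxygen belongs to a hydroxyl group with no formal charge. C3 and C4 flank the central carbon on both sides of the arrow.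

Each number in a solvent rests on single points at the gas-phase geometries, in electronic energy at B3LYP-D3(BJ)/def2-SVP, and is set against the gas phase; the barrier is counted from the minimum at the reactant end of the path; up to 0.5 kcal/mol counts as about the same. The path in question runs from the open cation to the ring cation. For this ring closure the calculation finds a barrier of 19.8 kcal/mol in the gas phase. The conductor-like model lowers the barrier by 2.6 kcal/mol in acetonitrile and lowers it by 1.5 kcal/mol in toluene. SMD lowers the barrier by 4.2 kcal/mol in acetonitrile and lowers it by 2.4 kcal/mol in toluene. The two continuum models part most for acetonitrile: SMD gives a barrier 1.6 kcal/mol lower than the conductor-like model. The trifluoromethyl group stands on C4 on both sides of the arrow, and none of its atoms carries a label. The charges are IAO charges. The labelled atoms are C3 and C8 of the vinyl arm and C4 and C7 of the substituted arm: C8-C7 forms, while C8-C3 and C4-C7 each drop to a single bond. Signs aside, the labelled atoms bear about as much charge at the transition state as at the reactant end of the path. In every 100 steps computed alike whose labelled atoms bear about as much charge, signs aside, at the transition state, acetonitrile in the conductor-like model lowers the barrier in 51, raises it in 16 and leaves it about the same in 33: this step belongs to the 51 with the lower barrier; in SMD acetonitrile lowers this step's barrier.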